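Cyclopropyl member: `C/[CH:5]=[CH:1]/[CH2:2][B-:7](F)(F)[N+:3](C1CC1)=[CH2:8]>>C[C@H:5]([CH2:8][N:3](C1CC1)[B:7](F)F)[CH:1]=[CH2:2]`. Propyl member: `CCC[N+:3](=[CH2:8])[B-:7](F)(F)[CH2:2]/[CH:1]=[CH:5]/C>>CCC[N:3]([CH2:8][C@H:5](C)[CH:1]=[CH2:2])[B:7](F)F`. The pair shown is made of two reactions of a single class: each time, from left to right as drawn, a transfer of the allyl group from boron to the imine carbon within the adduct of an allylborane with an imine, over a ring of six, giving an aminoborane.

The single change between the two structures on the left is the group on N3: a three-membered carbon ring in the cyclopropyl member, an open chain of three carbons in the propyl member. Each left-hand side is one molecule, the adduct, with a positive formal charge on N3 and a negative one on B7. N3 is double-bonded to the methylene carbon C8, and B7 holds the allyl chain through C2, with the chain's double bond between C1 and C5. Each right-hand side is again one molecule, the aminoborane, and it carries no formal charges. The right-hand side has a bond that the left-hand side lacks, C5-C8, between the imine carbon and the methyl-bearing carbon of the allyl chain. C2-B7 is gone. C1-C2 rises to a double bond, C5-C1 drops to a single bond, and N3-C8 drops to a single bond as well. The changed group sits directly on N3 on both sides of both reactions, and N3 is an atom whose bond to C8 changes.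

The four reaction energies are electronic energies, computed for the gas phase; the same structures, those optimised at B3LYP-D3(BJ)/def2-SVP, are used at both levels; both reaction energies are defined alike: the difference between the reactant and the product, each at its lowest located minimum, with the left-hand side subtracted; two reaction energies within 1.0 kcal/mol of each other are too close to call; otherwise the more negative one is named as the lower. For the reaction energy at B3LYP-D3(BJ)/def2-SVP the calculation returns -23.2 kcal/mol for the cyclopropyl member and -21.0 kcal/mol for the propyl member; the cyclopropyl member's reaction energy is the lower of the two, by 2.2 kcal/mol. At B3LYP-D3(BJ)/def2-TZVP the reaction energy of the cyclopropyl member is -23.1 kcal/mol and that of the propyl member -20.7 kcal/mol; the difference comes to 2.4 kcal/mol, and the lower value belongs to the cyclopropyl member. On paper, the propyl member's reaction forwards and the cyclopropyl member's backwards add up to an exchange, whose energy is the propyl member's reaction energy less the cyclopropyl member's. As the level changes, the cyclopropyl member's reaction energy shifts by +0.1 kcal/mol, the propyl member's by +0.3 kcal/mol; that takes the difference from +2.2 kcal/mol to +2.4 kcal/mol: a change of 0.2 kcal/mol. For 182 counted pairs from 134 reactions of the class, the median sizes are 0.9 kcal/mol for the shift of a reaction energy and 0.4 kcal/mol for the change of a difference; in eight pairs out of ten the change stays at 0.8 kcal/mol or less; a lower member can be named at B3LYP-D3(BJ)/def2-SVP in 102 pairs: at B3LYP-D3(BJ)/def2-TZVP the same member is lower in 90, the other in none, and the call is too close in 12; this pair was itself counted for the class. For a pair of the class that was not counted, the difference at B3LYP-D3(BJ)/def2-TZVP can be put equal to the one at B3LYP-D3(BJ)/def2-SVP, a rule that is off by 0.8 kcal/mol or less eight times out of ten; the ranking is kept in 90 of 102 ranked pairs; single reaction energies are shifted at least twice as much, 0.9 kcal/mol against 0.4 kcal/mol in the median; agreement between the two settings is counted; the accuracy of either level is a separate matter. In this pair the difference changes by 0.2 kcal/mol, within the rule's 0.8 kcal/mol; and the cyclopropyl member keeps the lower reaction energy from B3LYP-D3(BJ)/def2-SVP to B3LYP-D3(BJ)/def2-TZVP.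

How often such an estimate holds was counted on some computed cases of the class; for further cases it may hold less often.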